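In the substrate, `C(C)C[NH2+:9][C@](c1n(S(N)(=O)=O)ccc1-c1ccc(cc1)C1CCNCC1)(OCC(F)(F)F)[O-:8]`, one carbon carries four groups: O8, with a formal negative charge; N9, with a formal positive charge, a propyl group and two hydrogens, H9 among them; the oxygen of a trifluoroethoxy group; and a pyrrole ring. That five-membered ring bears a sulfamoyl group on its nitrogen and, on the ring carbon next to the point of attachment, a phenyl group that carries a piperidine ring. In the pyridone, `c1cc[nH:10][c:2](=[O:6])c1`, a six-membered ring, N10 bears H10, and the neighbouring C2 bears O6 as a carbonyl oxygen. The reaction as drawn is `CCC[NH2+:9][C@](OCC(F)(F)F)([O-:8])c1c(-c2ccc(cc2)C2CCNCC2)ccn1S(=O)(N)=O.c1[c:2](=[O:6])[nH:10]ccc1>>C1C(CCNC1)c1ccc(cc1)-c1ccn(S(=O)(N)=O)c1[C@@]([NH:9]CCC)(OCC(F)(F)F)[OH:8].[OH:6][c:2]1[n:10]cccc1`.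

The step is a proton relay via 2-pyridone that turns a zwitterionic tetrahedral adduct into the neutral one.

Comparing the two sides of the drawing, the substrate gives up H9 and takes up H10, while the pyridone does the opposite. O8-H10 and H9-O6 form; N9-H9 and N10-H10 break. In the product adduct, N9 and O8 carry no formal charge, and N9 keeps one hydrogen.

Each transferred hydrogen has two heavy atoms to choose between. At the saddle point, how far does each one stand from either neighbour? The reactant has an N10-H10 length of 1.05 Å at the reactant end of the path and N9-H9 at 1.04 Å at the reactant end. The products have O8-H10 at 0.99 Å at the path's product end and H9-O6 at 1.00 Å at the product end. For the two forming bonds at the transition state, O8-H10 at the saddle point, 1.15 Å, is shorter than H9-O6, 1.47 Å. For the two breaking bonds, N9-H9 at the transition state, 1.11 Å, is shorter than N10-H10, 1.36 Å.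

Distances alone leave open how the bonding is shared out, so the next question concerns bond orders. Here GFN2-xTB yielded the bond orders, of Wiberg's kind. Around H10, the saddle point has an O8-H10 bond order of 0.51 at the saddle and an N10-H10 bond order of 0.35. Around H9, the same structure has an N9-H9 bond order of 0.68 and an H9-O6 bond order of 0.20. What of the carbonyl group of the pyridone, whose oxygen receives H9? The answer is an O6-C2 bond order of 1.37.

How high is the saddle point, and where does the step finish in energy? For the energies, the zero is the minimum on the reactant side, in gas-phase electronic energy, unless said otherwise; at the start of the path the molecules lie together as one complex. The coordinates and energies stem from OrbMol v2, which is a neural network potential. The calculation assigns this proton relay a 5.8 kcal/mol barrier. For the overall change, it gives a -1.0 kcal/mol reaction energy from start to end of the path, where the products remain together as one complex. The path began from one initial conformer. The potential approximates ωB97M-V in def2-TZVPD. A correction fitted to DFT on steps of this kind lowered the energy of the saddle point by three tenths of a kcal/mol.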